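`c1csc([C:7]#[N+:3][O-:5])c1.O=C/[CH:8]=[CH:1]/c1ccco1`

Begin with the ring of five atoms in which the bonds change, C7, N3, O5, C8 and C1, and keep them in view as you read the reaction: `c1csc([C:7]#[N+:3][O-:5])c1.O=C/[CH:8]=[CH:1]/c1ccco1>>O=C[C@H:8]1[O:5][N:3]=[C:7](c2cccs2)[C@@H:1]1c1ccco1`. As drawn, from left to right, this step is a 1,3-dipolar cycloaddition of a nitrile oxide to an alkene. Partner A is `[O-:5][N+:3]#[C:7]c1cccs1`, which bears N3, O5 and C7, and partner B is `O=C/[CH:8]=[CH:1]/c1ccco1`, which bears C1 and C8.

Now read the drawing with me. In partner A, C7 carries a thiophene ring and is triply bonded to N3. N3 bears a formal plus charge and is bonded to O5, which bears a formal minus charge. In partner B, C1 carries a furan ring, C8 carries an aldehyde group, and a double bond joins C1 and C8. What has to happen? Two new bonds form: C7 joins C1, and O5 joins C8. No bond breaks as drawn. C1-C8 drops to a single bond, and C7-N3 is drawn double in the product. So the product is a five-membered ring with the thiophene ring on C7, the furan ring on C1 and the aldehyde group on C8.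

That leaves you with two questions for the transition state: how long are the new bonds there, and how far has each come? The optimised structure is a saddle point with a single imaginary frequency of 431i cm-1. It has 2.08 Å for C7-C1 and 2.21 Å for O5-C8 at the transition state. For comparison, the finished ring has C7-C1 at 1.53 Å at the product end of the path and O5-C8 at 1.44 Å.

The bond orders are of Wiberg's kind, in the IAO basis and the charges are IAO charges, at B3LYP-D3(BJ)/def2-SVP. How far, then, has each new bond travelled? C7-C1 has covered 39% of the way to its product bond order at the transition state, and O5-C8 has covered 28% of the way to its product bond order. Read as plain values, the bond order of C7-C1 at the transition state, 0.37, is larger than that of O5-C8, 0.26. What about the bonds already drawn in the partners? At that same point you find a bond order of 1.98 for C7-N3 at the transition state, a bond order of 1.42 for C1-C8 and a bond order of 1.39 for O5-N3. Where does that place the saddle point between the two ends? The two forming bonds have made 33% of their change in bond order on average, and the transition state is early. Is there any stop along the way? Along the path the bonds change in one stage.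

Now to the energies. What follows is electronic energy at ωB97M-V/def2-TZVP on geometries from B3LYP-D3(BJ)/def2-SVP in the gas phase, with each barrier counted from the complex of the two partners, wherever nothing else is named. How high is the climb? The calculation gives a barrier of 18.0 kcal/mol above the complex of the two partners, in electronic energy at ωB97M-V/def2-TZVP//B3LYP-D3(BJ)/def2-SVP in the gas phase. What does it cost to bend each partner into shape, and what comes back once the two interact? The 23.2 kcal/mol of electronic energy to distort partner A, the 8.1 kcal/mol of electronic energy to distort partner B and the electronic interaction energy of -22.0 kcal/mol between them add up to the barrier of 9.3 kcal/mol in electronic energy above the separated molecules at B3LYP-D3(BJ)/def2-SVP in the gas phase. Which partner's HOMO sits nearer the other's LUMO? The gap from the HOMO of partner A to the LUMO of partner B at B3LYP-D3(BJ)/def2-SVP, 4.0 eV, is smaller than the gap from the HOMO of partner B to the LUMO of partner A at B3LYP-D3(BJ)/def2-SVP, 4.6 eV. And where does the step end? It ends at a reaction energy of -37.2 kcal/mol between the minima at the two ends of the path, in electronic energy at ωB97M-V/def2-TZVP//B3LYP-D3(BJ)/def2-SVP in the gas phase.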